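Start with the frontier orbitals of two molecules, and here is who they are: partner A is `[O-:2][N+:9]#[C:8]C(F)(F)F`, which bears O2, C8 and N9, and partner B is `C[C:6](=[S:7])C1CC1`, which bears C6 and S7. Partner A has the HOMO of partner A at -8.3 eV at B3LYP-D3(BJ)/def2-SVP and the LUMO of partner A at -0.9 eV at B3LYP-D3(BJ)/def2-SVP. Partner B has the HOMO of partner B at -5.8 eV at B3LYP-D3(BJ)/def2-SVP and the LUMO of partner B at -1.8 eV at B3LYP-D3(BJ)/def2-SVP. Which pairing of a filled orbital with an empty one lies closer? The gap from the HOMO of partner B to the LUMO of partner A at B3LYP-D3(BJ)/def2-SVP, 4.9 eV, is smaller than the gap from the HOMO of partner A to the LUMO of partner B at B3LYP-D3(BJ)/def2-SVP, 6.5 eV. Keep that in mind while you look at the drawing: `FC(F)(F)[C:8]#[N+:9][O-:2].C[C:6](C1CC1)=[S:7]>>C[C@@:6]1(C2CC2)[O:2][N:9]=[C:8](C(F)(F)F)[S:7]1`.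

The step drawn here, read from left to right, is a 1,3-dipolar cycloaddition of a nitrile oxide to a thiocarbonyl group.

Now read the structures. C8 carries the trifluoromethyl group and is triple-bonded to N9, which carries O2. C6 carries a methyl group and a cyclopropyl group and is double-bonded to S7. Follow the atoms across: S7 reaches C8 and O2 reaches C6, so C8-S7 forms and O2-C6 forms. The product is a ring of five atoms: C6, O2, N9, C8 and S7. S7-C6 drops to a single bond in the same step, and C8-N9 is drawn double in the product.

So what do you need to ask? Do the two new bonds come on at one pace, or does one lead? Which partner gives electrons? What does it cost to bend each partner into shape?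

Take the new bonds. Bond orders are Wiberg bond orders in the IAO basis and charges are IAO charges, at B3LYP-D3(BJ)/def2-SVP. The optimised saddle point has C8-S7 at 2.32 Å and O2-C6 at 2.76 Å at the transition state. Compare the finished ring, with C8-S7 at 1.76 Å at the product end of the path and O2-C6 at 1.46 Å. How far has each bond come? C8-S7 has covered 32% of the way to its product bond order at the transition state, and O2-C6 has covered 13% of the way to its product bond order. And the sequence? Along the path C8-S7 changes before O2-C6. Along the path the bonds change in one stage, and this is an early transition state.

Which way do the electrons go? Partner B has given up 0.17 e of charge at the transition state, and partner A has taken up 0.17 e of charge at the transition state. Look at S7 on its own: it carries -0.15 e on S7 at the reactant end of the path, then -0.01 e on S7 at the transition state.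

Now for the cost, and that calls for energies. Energies are given in free energy (harmonic, 1 atm) at ωB97M-V/def2-TZVP//B3LYP-D3(BJ)/def2-SVP in the gas phase, unless something else is named, and a barrier is counted from the complex of the two partners. Partner A needs 13.9 kcal/mol of electronic energy to distort partner A into its transition-state shape at B3LYP-D3(BJ)/def2-SVP in the gas phase. Partner B needs 0.9 kcal/mol of electronic energy to distort partner B into its transition-state shape at B3LYP-D3(BJ)/def2-SVP in the gas phase. Against these stands an electronic interaction energy of -13.9 kcal/mol between the two distorted partners at the transition state at B3LYP-D3(BJ)/def2-SVP in the gas phase.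

How high is the step, then? The climb comes out as a barrier of 12.4 kcal/mol in free energy (harmonic, 1 atm) above the complex of the two partners at ωB97M-V/def2-TZVP//B3LYP-D3(BJ)/def2-SVP in the gas phase. And where does it end? The path closes with a reaction energy of -38.1 kcal/mol in free energy (harmonic, 1 atm) between the minima at the two ends of the path at ωB97M-V/def2-TZVP//B3LYP-D3(BJ)/def2-SVP in the gas phase.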